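`[Rh+2:5]<-1<-2<-3<-4(<-[cH]5[cH-]1[cH]2[cH]4[cH]53)(<-[n:3]1c(c(cnc1)-c1ccc(OC)cc1)-c1cc(c(c(OC)[cH:6]1)OC)OC)[O:4]C(=[O:1])C(C)(C)C`

A pyrimidine sits on rhodium Rh5 through its ring nitrogen N3, and the phenyl ring on the adjacent pyrimidine carbon, which bears methoxy groups and stands beside a second aryl ring, carries H6 on its carbon C6, next to one methoxy-bearing carbon. The step reads `[Rh+2:5]<-1<-2<-3<-4(<-[cH]5[cH-]1[cH]2[cH]4[cH]53)(<-[n:3]1c(c(cnc1)-c1ccc(OC)cc1)-c1cc(c(c(OC)[cH:6]1)OC)OC)[O:4]C(=[O:1])C(C)(C)C>>[Rh+2:5]<-1<-2<-3<-45(<-[n:3]6cncc(-c7ccc(cc7)OC)c6-c6cc(c(OC)c(OC)[c:6]56)OC)(<-[cH-]5[cH]4[cH]1[cH]2[cH]35)<-[O:4]=C([OH:1])C(C)(C)C`. The step is a carbon-hydrogen cleavage at rhodium in which a bound carboxylate takes the hydrogen. As drawn, Rh5-C6 and H6-O1 form, and C6-H6 breaks. Energies and geometries come from a neural network potential named OrbMol v2. Arrows mark atoms through which ligands lend electrons to the metal, and arrows from neighbouring carbons stand for one side-on hold. The ligands on Rh5 at the start include cyclopentadienyl and pivalate. The pivalate holds the metal through O4 and carries O1 as its carbonyl oxygen, with a tert-butyl group on the carboxyl carbon. At the start C6 is within reach of Rh5, a contact that is not drawn. The start is the form with one arm of the carboxylate free, and the cost of reaching it from the chelate is left out. The remaining steps of the cycle were not computed. The system bears a single positive charge overall, and the counterion was left out.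

The blind forecast saw the drawing, the kind of step and a note on the starting form, and no number. It read the cleavage as concerted and base-assisted, with C6 already leaning on the cationic metal and the dangling carbonyl oxygen O1 of the once-bound pivalate reaching round for H6. That pre-organisation, it reasoned, removed the cost of ligand rearrangement and arene approach, leaving only the final proton shift and the tightening of the bond between Rh5 and C6, and it looked for a modest barrier. It credited the pivalate with fair basicity from its electron-releasing tert-butyl group, and judged that the methoxy groups enriched the arene for the electrophilic metal while doing little to acidify H6, though the one beside C6 added some crowding against the cyclopentadienyl ring and might lift the saddle point a little. It kept N3 on the metal, holding a favourable metallacycle. For the final form it weighed the strong metal-aryl bond against a weaker donor in the neutral acid held through O4, plus ortho crowding and ring strain, and settled on a mildly downhill step. With so little energy released, it placed the saddle point roughly central, with the metal-carbon bond already nearly formed.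

The path of H6 lies within a ring running through Rh5, O4, the carboxyl carbon, O1, H6 and C6. Rh5-C6 measures 2.15 Å at the top of the barrier, against 2.33 Å in the starting form and 2.03 Å in the final form. The guess for Rh5-C6 in the transition structure, 2.17 Å, ended up 0.02 Å too long. C6-H6 is 1.09 Å in the starting form and 1.28 Å at the top of the barrier. For C6-H6 in the transition structure the forecast was 1.35 Å, 0.07 Å too long. H6-O1 is 1.35 Å at the top of the barrier and 0.99 Å in the final form, and at the top of the barrier the angle C6-H6-O1 comes to 171°. Rh5-O4 moves from 2.03 Å in the starting form to 2.07 Å at the top of the barrier and to 2.14 Å in the final form. The angle O4-Rh5-C6 is 98° at the top of the barrier, and at the top of the barrier the angle N3-Rh5-C6 is 77°, in the final form 78°. In the final form the acid stays on Rh5 through O4, O1 carries the former H6 as a hydroxyl group, and Rh5, N3 and C6 belong to one metallacycle.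

OrbMol v2 was fitted to ωB97M-V/def2-TZVPD; a small network trained at this level on like steps corrected the electronic energies. Zero-point energy is missing from the electronic energies, while a hydrogen moves in this step. Barriers start from the first minimum, as gas-phase electronic energy. The step has a barrier of 3.8 kcal/mol. The path began from a single starting conformer. On the barrier the forecaster said 11.0 kcal/mol, which is 7.2 kcal/mol too high. Counted from the start, the final form is 10.5 kcal/mol lower. The final form then faces 14.3 kcal/mol for the reverse step. For end minus start the forecast stood at -3.0 kcal/mol, 7.5 kcal/mol too high.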